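I start with what the forecaster had in front of it: the structures, the bonds that change, the level, the medium and the question. It had the drawings and it had no number from the calculation. I look at the same drawing: `Clc1ccc([N:8]=[N+:6]=[N-:5])cc1.CC(=O)N[C:3](C)=[CH2:2]>>CC(=O)N[C@@:3]1(C)[N:8](c2ccc(Cl)cc2)[N:6]=[N:5][CH2:2]1`. The step drawn here, read from left to right, is a 1,3-dipolar cycloaddition of an azide to an alkene. Partner A is `[N-:5]=[N+:6]=[N:8]c1ccc(Cl)cc1`, which bears N5, N6 and N8, and partner B is `[CH2:2]=[C:3](C)NC(C)=O`, which bears C2 and C3.

I read the atoms. N8 carries the chlorophenyl ring. N6 stands in the middle of the azide, and N5 is its terminal nitrogen. C2 is the methylene end of the double bond. C3 carries a methyl group and the nitrogen of the acetamide group. So N8-C3 and N5-C2 are the two bonds that must form. C3-C2 drops to a single bond. N8-N6 drops to a single bond too. C2, C3, N8, N6 and N5 end up in a ring of five atoms.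

Now the forecaster's line of thought. The forecaster reasoned that the acetamide nitrogen would push density into the double bond. That should make C2 the nucleophilic end and C3 the carbon with cationic character. The chloro group on the ring should make the aryl azide the acceptor, with N5 as its electrophilic end. So C2 attacking N5 should be the main interaction. N5-C2 should be shorter and more developed than N8-C3 at the saddle point. The forecaster thought the groups on C3 and the aryl group on N8 would retard N8-C3 further.

The barrier came next. The forecaster expected the push and pull of the two partners to lower it. It reasoned that entropy would be largely paid already in the complex. It reasoned that trading two pi bonds for two sigma bonds and a ring would make the step strongly exergonic. A step of that kind should have an early transition state, with the forming bonds still long.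

I turn to the calculation and fix the ground before any energy: the level is ωB97M-V/def2-TZVP//B3LYP-D3(BJ)/def2-SVP in the gas phase, the energies are given in free energy (harmonic, 1 M) and a barrier is counted from the complex of the two partners, unless something else is named. The climb comes out as a barrier of 27.7 kcal/mol above the complex of the two partners, in free energy (harmonic, 1 M) at ωB97M-V/def2-TZVP//B3LYP-D3(BJ)/def2-SVP in the gas phase. The blind forecast of 22.0 kcal/mol for the barrier in free energy (harmonic, 1 M) above the complex of the two partners at ωB97M-V/def2-TZVP//B3LYP-D3(BJ)/def2-SVP in the gas phase turned out 5.7 kcal/mol too low.

Now the saddle point itself. It has a single imaginary frequency of 380i cm-1. Of the stretching of the two forming bonds in the imaginary mode, N5-C2 makes up 81%. I take the bond at the methylene end. The optimised structure has N5-C2 at 1.97 Å at the transition state. The forecast of 2.10 Å for N5-C2 turned out 0.13 Å too long, which counts as a hit. Now the bond at the substituted carbon. Here the geometry shows N8-C3 at 2.33 Å. The forecast of 2.40 Å for N8-C3 turned out 0.07 Å too long, which counts as a hit. The finished ring has N5-C2 at 1.47 Å at the product end of the path and N8-C3 at 1.48 Å.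

How far have the bonds come at the saddle point? The charges are IAO charges and the bond orders are of Wiberg's kind, in the IAO basis, at B3LYP-D3(BJ)/def2-SVP. The new bonds stand as N5-C2 with a bond order of 0.47 at the transition state and N8-C3 with a bond order of 0.23. Among the bonds already in place, the same point has N8-N6 with a bond order of 1.38, C3-C2 with a bond order of 1.41 and N5-N6 with a bond order of 2.00. I put the new bonds on a scale. N5-C2 stands at 47% of its change in bond order. N8-C3 stands at 25% of its change in bond order. The pair shows a synchronicity of 0.69 at the transition state. On average the two forming bonds stand at 36% of their change in bond order at the transition state. The blind forecast that the transition state would be early holds: the transition state is early.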